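What happens to the ring in the step `N#CC[C:1]1=[C:6](Cl)[CH2:9][O:3][C:4](=O)[CH2:5]1>>N#CC[C:1]([C:6](Cl)=[CH2:9])=[CH2:5].O=[C:4]=[O:3]`, and how high is the barrier of that step?

The cyano group sits on a methylene carbon, and that cyanomethyl group is attached to C1. Chlorine is attached to C6, and C1 and C6 share the only double bond of the ring as drawn. The ring has six atoms: C1, C6, C9, O3, C4 and C5. C9 is a methylene carbon between C6 and the ring oxygen O3. C4 is the carbonyl carbon of the ester group, bonded to O3 and to C5, and C5 is another methylene carbon, which links C4 to C1.

The ring therefore falls into two parts: a stretch of four carbons, C5, C1, C6 and C9, and the ester unit around C4 and O3. Exactly two ring bonds join these parts, C5-C4 and C9-O3, and each of them starts at a methylene carbon next to the double bond. Both bonds break in this step. No pair of atoms that stands unbonded in the ring becomes bonded. The stretch of four carbons opens into a chain with methylene ends at C5 and C9: C5-C1 rises to a double bond, C6-C9 rises to a double bond, and C1-C6 drops to a single bond. O3-C4 rises to a double bond, so C4 leaves with its two oxygens as carbon dioxide. The chlorine stays on C6 and the cyanomethyl group stays on C1, which gives the diene `C=C(Cl)C(=C)CC#N` beside `O=C=O`.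

Energies are electronic, at B3LYP-D3(BJ)/def2-SVP; the barrier is counted from the minimum at the reactant end of the path; each number in a solvent rests on single points at the gas-phase geometries and is set against the gas phase; 0.5 kcal/mol or less counts as about the same. For this ring opening the calculation finds a barrier of 43.7 kcal/mol in the gas phase. In the conductor-like model acetonitrile lowers the barrier by 2.1 kcal/mol and toluene lowers it by 1.1 kcal/mol. In SMD acetonitrile lowers the barrier by 1.8 kcal/mol and toluene lowers it by 0.5 kcal/mol: the second counts as about the same as in the gas phase. Between the conductor-like model and SMD the barrier differs most for toluene: by 0.6 kcal/mol, SMD's being the higher. By charge is meant the IAO charge. The labelled atoms are the ring atoms C1, C4, C5, C6, C9 and O3 as drawn; at them C5-C4 and C9-O3 break, C5-C1, C6-C9 and O3-C4 rise to double bonds, and C1-C6 drops to a single bond. The labelled atoms bear 0.26 e more charge, whatever its sign, at the transition state than at the reactant end of the path. Take 100 steps computed alike whose labelled atoms bear over 0.10 e more charge, signs aside, at the transition state: acetonitrile in the conductor-like model lowers the barrier in 64 of them, leaves it about the same in 20 and raises it in 16; this step is among the 64 with the lower barrier; in SMD acetonitrile lowers this step's barrier.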